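`CC(=O)N(C)[C:2]1=[C:8](C)[CH2:7][S@@:4](=O)[O:5][CH2:6]1>>CC(=O)N(C)[C:2]([C:8](C)=[CH2:7])=[CH2:6].O=[S:4]=[O:5]`

`COC(=O)[C:2]1=[C:8](C)[CH2:7][S@:4](=O)[O:5][CH2:6]1>>COC(=O)[C:2]([C:8](C)=[CH2:7])=[CH2:6].O=[S:4]=[O:5]`

The two reactions shown share their class: either one, taken from left to right as drawn, is a retro-hetero-Diels-Alder loss of sulfur dioxide from a sultine to a diene.

The single change between the two structures is the group on C2: the acetyl(methyl)amino member carries an acetyl(methyl)amino group there, bound through its nitrogen, and the methoxycarbonyl member carries a methoxycarbonyl group, bound through its carbonyl carbon. The left-hand side of each reaction is one molecule, a six-membered ring of C2, C8, C7, S4, O5 and C6, with a second oxygen on S4 outside the ring. The right-hand side is two molecules: an open-chain diene and sulfur dioxide. The same bonds change in both members. C7-S4 breaks and C6-O5 breaks, so the right-hand side has no ring. C2-C6 rises to a double bond, and so does C7-C8. O5-S4 rises to a double bond as well, in the sulfur dioxide. C8-C2 drops to a single bond. On the left-hand side the changed group stands on C2, a ring atom whose own bonds to C6 and C8 change, and next to C6, which loses O5. On the right-hand side it stands on the same C2, an inner carbon of the diene, beside the methylene end C6.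

The four reaction energies are computed at B3LYP-D3(BJ)/def2-SVP for the gas phase; neither kind of energy has structures of its own: structures and harmonic frequencies are those of B3LYP-D3(BJ)/def2-SVP; for both members the reaction energy is taken between the separate, relaxed molecules of the two sides, right-hand side less left-hand side; two reaction energies within 1.0 kcal/mol of each other are too close to call; otherwise the more negative one is named as the lower; the conditions behind a free energy are an ideal gas at 1 atm for each molecule, and 298.15 K; one molecule ends as two in both reactions: translation and rotation are gained at the cost of vibration, a gain of entropy that the free energy counts and the electronic energy does not.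

In electronic energy, 18.1 kcal/mol is computed as the reaction energy of the acetyl(methyl)amino member, 16.9 kcal/mol as that of the methoxycarbonyl member: a difference of 1.2 kcal/mol, and the methoxycarbonyl member lies lower.

For the reaction energy in free energy the calculation returns 1.9 kcal/mol for the acetyl(methyl)amino member and 1.3 kcal/mol for the methoxycarbonyl member; neither is named as the lower, since 0.6 kcal/mol is too close to call.

On paper, the methoxycarbonyl member's reaction forwards and the acetyl(methyl)amino member's backwards add up to an exchange, whose energy is the methoxycarbonyl member's reaction energy less the acetyl(methyl)amino member's.

The step from electronic energy to free energy changes the reaction energy of the acetyl(methyl)amino member by -16.2 kcal/mol and that of the methoxycarbonyl member by -15.6 kcal/mol; the difference reads -1.2 kcal/mol in electronic energy and -0.6 kcal/mol in free energy and so changes by 0.6 kcal/mol.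

In this class, where 306 pairs of 266 reactions are counted, signs aside, the median is 16.2 kcal/mol for a reaction energy's shift and 0.4 kcal/mol for a difference's change, and 0.7 kcal/mol bounds the change in eight pairs out of ten; of 159 pairs with a lower member in electronic energy, that member is still the lower in free energy in 138, the other one in none, and the call is too close in 21; the pairs counted for the class include this pair.

Given a further pair from this class, take the difference as it stands in electronic energy and use that value in free energy: eight pairs out of ten stay within 0.7 kcal/mol; the ranking is kept in 138 of 159 ranked pairs; a difference changes by 0.4 kcal/mol in the median, a reaction energy on its own shifts by 16.2 kcal/mol: at least twice as much; the 0.7 kcal/mol reflects how the differences scatter, not how accurate the harmonic treatment is.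

This pair's own difference changes by 0.6 kcal/mol between the two settings, within the rule's 0.7 kcal/mol; the ranking that can be given in electronic energy, with the methoxycarbonyl member lower, is too close to call in free energy.

How often such an estimate holds was counted on some computed cases of the class; for further cases it may hold less often.

The def2-SVP basis is too small for the bonds of oxidised sulfur. B3LYP-D3(BJ)/def2-SVP puts the electronic reaction energies too high: on the same geometries ωB97M-V/def2-TZVP gives +10.7 kcal/mol for the acetyl(methyl)amino member and +10.6 kcal/mol for the methoxycarbonyl member. By those values the two reaction energies are too close to rank. In free energy the same shift makes -5.5 kcal/mol for the acetyl(methyl)amino member and -5.0 kcal/mol for the methoxycarbonyl member, which is downhill, not uphill.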